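Which bonds change in the step `CC(C)C[C-:9]([CH:5]=[CH2:8])[N+:1](C)=[CH2:3]>>CC(C)C[C:9]1=[CH:5][CH2:8][CH2:3][N:1]1C`, and how high is its barrier? The step drawn here, read from left to right, is a 1,5-electrocyclisation of a C-vinyl azomethine ylide. One new bond has to be made, C3-C8, and no bond has to be broken outright; three further bonds change their order. N1-C3 drops to a single bond. C5-C8 drops to a single bond. C9-C5 rises to a double bond. The reactant is an open chain of five atoms, C3, N1, C9, C5 and C8, drawn with a double bond between C3 and N1, a single bond from N1 to C9, a single bond from C9 to C5, and a double bond between C5 and C8. N1 carries a formal positive charge, its neighbour C9 carries a formal negative charge, and the molecule is neutral overall. The two ends of the chain are methylene ends: C3 and C8 each bear two hydrogens and no substituent. C5 bears one hydrogen. C9 bears no hydrogen: its three neighbours are N1, C5 and the isobutyl group. N1 has three neighbours too: C3, C9 and a methyl group. New in the product is a neutral five-membered ring of N1, C9, C5, C8 and C3, closed by the bond between the two former chain ends, with its one double bond between C9 and C5 and with the formal charges gone. Barriers from the reactant at its lowest located minimum, in electronic energy, in the gas phase, on geometries optimised at B3LYP-D3(BJ)/def2-SVP. At B3LYP-D3(BJ)/def2-SVP this step's barrier is 11.7 kcal/mol, at ωB97M-V/def2-TZVP 9.8 kcal/mol: a move by -1.9 kcal/mol. The class's own record, 49 steps computed alike: a median move of -1.6 kcal/mol, eight of ten from -1.9 kcal/mol to -0.7 kcal/mol: this step lies at the lower edge of that span. Add the class's median to a barrier at B3LYP-D3(BJ)/def2-SVP: in eight of ten or more of these steps the sum lay within 0.9 kcal/mol of the barrier at ωB97M-V/def2-TZVP; on a next step of the class allow for as much. For this step too the sum came within the allowance: 10.1 kcal/mol, 0.3 kcal/mol from its barrier at ωB97M-V/def2-TZVP; without the median added the miss is 1.9 kcal/mol; this step is itself among the 49 steps counted.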